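Two bonds have to break in `COC(=O)O[C:8]1=[C:4](C)[C@H:9]2CC[C@@H:3]1[C:2]2=[O:1]>>COC(=O)O[C:8]1=[CH:3]CC[CH:9]=[C:4]1C.[C-:2]#[O+:1]`: C9-C2 and C3-C2. C2 bridges C9 and C3, and it departs bonded to O1. C9-C4 rises to a double bond, C8-C3 rises to a double bond, C2-O1 rises to a triple bond, and C4-C8 drops to a single bond. C4 carries the methyl group, and C8 carries the oxygen of the methyl carbonate group.

The step drawn here, read from left to right, is a cheletropic loss of carbon monoxide from a cyclic ketone to a diene.

How high is the saddle point of this step, and how does the answer depend on the kind of energy quoted? Energies are given in electronic energy at ωB97M-V/def2-TZVP//B3LYP-D3(BJ)/def2-SVP in the gas phase, unless something else is named, and a barrier is counted from the reactant at its lowest located minimum. On that footing, the step has a barrier of 38.6 kcal/mol in electronic energy above the reactant at its lowest located minimum at ωB97M-V/def2-TZVP//B3LYP-D3(BJ)/def2-SVP in the gas phase.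

What does zero-point energy do to this figure? With it included, the step has a barrier of 35.9 kcal/mol in electronic energy with zero-point energy above the reactant at its lowest located minimum at ωB97M-V/def2-TZVP//B3LYP-D3(BJ)/def2-SVP in the gas phase. As a shift, going from electronic energy to electronic energy with zero-point energy at B3LYP-D3(BJ)/def2-SVP in the gas phase lowers the barrier, counted from the reactant at its lowest located minimum, by 2.7 kcal/mol.

And with the thermal terms? The next kind of energy gives the step a barrier of 36.5 kcal/mol in enthalpy above the reactant at its lowest located minimum at ωB97M-V/def2-TZVP//B3LYP-D3(BJ)/def2-SVP in the gas phase. Beyond that, the calculation arrives at a barrier of 34.8 kcal/mol in free energy (harmonic, 1 atm) above the reactant at its lowest located minimum at ωB97M-V/def2-TZVP//B3LYP-D3(BJ)/def2-SVP in the gas phase.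

What becomes of that figure once the soft vibrations are handled differently? The treatment of low modes after Grimme places the entropy of each vibration between that of a harmonic oscillator and that of a free rotor, the closer to the rotor the softer the vibration, while zero-point energy and enthalpy stay harmonic. This treatment leaves the step with a barrier of 35.3 kcal/mol in free energy (low modes after Grimme, 1 atm) above the reactant at its lowest located minimum at ωB97M-V/def2-TZVP//B3LYP-D3(BJ)/def2-SVP in the gas phase. Seen as a shift, going from electronic energy to free energy (low modes after Grimme, 1 atm) at B3LYP-D3(BJ)/def2-SVP in the gas phase lowers the barrier, counted from the reactant at its lowest located minimum, by 3.4 kcal/mol.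

Which figures stand once the standard state changes? The harmonic treatment gives a barrier of 34.8 kcal/mol in free energy (harmonic, 1 M) above the reactant at its lowest located minimum at ωB97M-V/def2-TZVP//B3LYP-D3(BJ)/def2-SVP in the gas phase. The treatment after Grimme gives a barrier of 35.3 kcal/mol in free energy (low modes after Grimme, 1 M) above the reactant at its lowest located minimum at ωB97M-V/def2-TZVP//B3LYP-D3(BJ)/def2-SVP in the gas phase.

Where does the step lead? Its products are `COC(=O)OC1=CCCC=C1C` and `[C-]#[O+]`. The step has a reaction energy of 6.0 kcal/mol in electronic energy between the minima at the two ends of the path at ωB97M-V/def2-TZVP//B3LYP-D3(BJ)/def2-SVP in the gas phase. It also has a reaction energy of 7.7 kcal/mol in electronic energy between the minima at the two ends of the path at B3LYP-D3(BJ)/def2-SVP in the gas phase.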